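`[CoH:4]<-1(<-[P:2](c2ccccc2)(c2ccccc2)c2ccccc2)(<-[C-]#[O+])(<-[CH2:5]=[CH:3]1CSC1C(C=C(C(=O)C=1)NCCCO)=O)<-[C-]#[O+]`

The groups beside the metal come first, and the drawing gathers them all on Co4.

`[CoH:4]<-1(<-[P:2](c2ccccc2)(c2ccccc2)c2ccccc2)(<-[C-]#[O+])(<-[CH2:5]=[CH:3]1CSC1C(C=C(C(=O)C=1)NCCCO)=O)<-[C-]#[O+]>>[Co:4]([C@@H:3]([CH3:5])CSC1C(=O)C=C(C(C=1)=O)NCCCO)(<-[C-]#[O+])(<-[C-]#[O+])<-[P:2](c1ccccc1)(c1ccccc1)c1ccccc1`

At the start Co4 bears triphenylphosphine and two carbon monoxide ligands. Each phenyl ring hangs from P2, and each carbonyl sits on Co4 through its carbon. The same metal carries H4 and holds the alkene C3-C5 side-on. C5 is the terminal methylene carbon. C3 carries a short chain with a sulfur in it, and that chain leads to a quinone ring with a hydroxypropylamino group. That quinone end is the part you and I care about in the clinic project, yet in this drawing it stays away from the metal. In the end drawing, C3 sits on Co4 as an alkyl group and C5 is a methyl carbon carrying the former H4.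

What happens here is a hydride shift from cobalt to the end carbon of a bound alkene. C5-H4 forms while Co4-H4 and Co4-C5 turn into an agostic contact. This is a single step of the cycle, from a complex taken as formed. No other reactive group of the molecule was examined; forms with the ligands rearranged were not computed. OrbMol v2 (a neural network potential) yielded both geometries and energies; OrbMol v2 approximates ωB97M-V/def2-TZVPD, and a small network trained at this level on similar steps corrected energies and geometries alike. All three points were computed as singlets.

The drawing leaves several questions open. Does the alkene have to swing round before H4 can reach C5? At the start the alkene is already lined up with the bond from Co4 to H4. Do the phosphine and the hydrogen swap places along the way? At the start P2 stands beside H4 on Co4, and at the end it still stands beside H4. Does H4 part from the metal once it sits on C5? It is not drawn, but at the end H4 and C5 are still held by Co4, an agostic contact.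

Now for the shape at each point. How far does H4 still have to travel at the top? At the top of the barrier C5-H4 is 1.63 Å, in the final form 1.21 Å. When does it loosen from the metal? In the starting form Co4-H4 is 1.50 Å, at the top of the barrier 1.49 Å, in the final form 1.63 Å. What happens to the terminal carbon's hold on the metal? Co4-C5 goes from 2.05 Å through 2.11 Å at the top of the barrier to 2.14 Å. And the other alkene carbon? At the top of the barrier Co4-C3 is 2.09 Å, in the final form 1.97 Å. Does the alkene bond itself stretch before the top or after it? In the starting form C3-C5 is 1.40 Å, at the top of the barrier 1.40 Å, in the final form 1.47 Å. Does the phosphine stay put? Co4-P2 passes from 2.18 Å through 2.22 Å at the top of the barrier to 2.27 Å. What angles does the moving hydrogen make at the top? The angle C3-Co4-H4 is 89° at the top of the barrier, and the angle Co4-H4-C5 measures 85° at the top of the barrier.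

Last come the energies. The zero is the first minimum, with gas-phase electronic energy. The step asks for a climb of 6.5 kcal/mol to the saddle point. The barrier is that of one initial conformer. The end lies at 0.4 kcal/mol against the start, which counts as level. Electronic energies hold no zero-point energy, and a hydrogen moves in this step. The drawing fixed which carbon ends on cobalt, and the calculation did not choose it.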